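What sits on the reacting atoms, as drawn? The step is drawn as `Oc1ccc(/[C:6]([CH:5]=[CH2:9])=[CH:2]/[CH:7]=[CH:10]\[CH3:1])cc1>>Oc1ccc([C:6](=[CH:5]/[CH3:9])/[CH:2]=[CH:7]\[CH:10]=[CH2:1])cc1`. On the left, C1 is a methyl carbon at one end of the chain, bonded to C10, and it carries H1. C9 is a methylene end at the other end of the chain, bonded to C5. The hydroxyphenyl ring sits on C6, an interior atom of the chain, and stands next to neither C1 nor C9. H1-C9 forms and H1-C1 breaks. Between them, C1-C10 rises to a double bond, C10-C7 drops to a single bond, C7-C2 rises to a double bond, C2-C6 drops to a single bond, C6-C5 rises to a double bond and C5-C9 drops to a single bond.

As drawn, from left to right, this step is a [1,7]-sigmatropic hydrogen shift.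

What should such a shift cost? The forecaster pictured the chain coiled so that C1 and C9 approached one another. It reasoned that the aryl group on C6 would lower the barrier only modestly. The forecaster judged that the coiling and the partial rupture of a carbon-hydrogen bond would set the height of the barrier. The forecaster reasoned that the two sides were near-equivalent isomers with unchanged substitution at each double bond. It expected a slight preference for the product.

What has to be fixed before any number can mean something? Here the level is ωB97M-V/def2-TZVP//B3LYP-D3(BJ)/def2-SVP in the gas phase and the energies are given in electronic energy, unless something else is named; a barrier is counted from the reactant at its lowest located minimum. How high, then, is the saddle point? The calculation finds a 27.8 kcal/mol barrier in electronic energy above the reactant at its lowest located minimum at ωB97M-V/def2-TZVP//B3LYP-D3(BJ)/def2-SVP in the gas phase. On the height of the saddle point, the blind forecast of 25.0 kcal/mol for the barrier in electronic energy above the reactant at its lowest located minimum at ωB97M-V/def2-TZVP//B3LYP-D3(BJ)/def2-SVP in the gas phase came out 2.8 kcal/mol too low.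

Is a bare electronic energy enough to go on? Zero-point energy is the next term to ask about, and with it the saddle point stands at a 25.5 kcal/mol barrier in electronic energy with zero-point energy above the reactant at its lowest located minimum at ωB97M-V/def2-TZVP//B3LYP-D3(BJ)/def2-SVP in the gas phase. Going from electronic energy to electronic energy with zero-point energy at B3LYP-D3(BJ)/def2-SVP in the gas phase lowers the barrier, counted from the reactant at its lowest located minimum, by 2.3 kcal/mol.

The enthalpy of activation is the difference in enthalpy between the saddle point and the reactant, the heat taken up in reaching the saddle point at constant pressure. For this step it comes to a 24.4 kcal/mol barrier in enthalpy above the reactant at its lowest located minimum at ωB97M-V/def2-TZVP//B3LYP-D3(BJ)/def2-SVP in the gas phase. Going from electronic energy to enthalpy at B3LYP-D3(BJ)/def2-SVP in the gas phase lowers the barrier, counted from the reactant at its lowest located minimum, by 3.4 kcal/mol.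

What of free energy? The harmonic treatment gives a 27.4 kcal/mol barrier in free energy (harmonic, 1 atm) above the reactant at its lowest located minimum at ωB97M-V/def2-TZVP//B3LYP-D3(BJ)/def2-SVP in the gas phase. Going from electronic energy to free energy (harmonic, 1 atm) at B3LYP-D3(BJ)/def2-SVP in the gas phase moves the barrier, counted from the reactant at its lowest located minimum, by 0.4 kcal/mol, which counts as about the same. Does the handling of the low modes matter? The treatment after Grimme gives a 27.0 kcal/mol barrier in free energy (low modes after Grimme, 1 atm) above the reactant at its lowest located minimum at ωB97M-V/def2-TZVP//B3LYP-D3(BJ)/def2-SVP in the gas phase. Going from electronic energy to free energy (low modes after Grimme, 1 atm) at B3LYP-D3(BJ)/def2-SVP in the gas phase moves the barrier, counted from the reactant at its lowest located minimum, by 0.8 kcal/mol, which counts as about the same. And the standard state? The harmonic figure becomes a 27.4 kcal/mol barrier in free energy (harmonic, 1 M) above the reactant at its lowest located minimum at ωB97M-V/def2-TZVP//B3LYP-D3(BJ)/def2-SVP in the gas phase, and the Grimme figure becomes a 27.0 kcal/mol barrier in free energy (low modes after Grimme, 1 M) above the reactant at its lowest located minimum at ωB97M-V/def2-TZVP//B3LYP-D3(BJ)/def2-SVP in the gas phase.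

From where is the count taken? A second starting point exists, the minimum at the reactant end of the path, and from there the calculation has a 24.1 kcal/mol barrier in electronic energy above the minimum at the reactant end of the path at ωB97M-V/def2-TZVP//B3LYP-D3(BJ)/def2-SVP in the gas phase.

Where does the step lead? The path has a reaction energy of 0.3 kcal/mol in electronic energy between the minima at the two ends of the path at ωB97M-V/def2-TZVP//B3LYP-D3(BJ)/def2-SVP in the gas phase. The path shows a reaction energy of -0.2 kcal/mol in electronic energy between the minima at the two ends of the path at B3LYP-D3(BJ)/def2-SVP in the gas phase. The isomers have a reaction energy of 1.0 kcal/mol in electronic energy between the separate, relaxed molecules of the two sides at ωB97M-V/def2-TZVP//B3LYP-D3(BJ)/def2-SVP in the gas phase. The blind forecast of -1.0 kcal/mol for the reaction energy in electronic energy between the separate, relaxed molecules of the two sides at ωB97M-V/def2-TZVP//B3LYP-D3(BJ)/def2-SVP in the gas phase came out 2.0 kcal/mol too low, which counts as a hit.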